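Notes on the ethylene loss, two cases. As drawn, `N#C[C:8]1=[C:4](C#N)[C@@:11]2(c3ccccc3Cl)[CH:7]=[CH:10][C@@H:1]1[CH2:9][CH2:6]2` and `N#C[C:8]1=[C:4](C#N)[C@:11]2(c3ccccc3)[CH:7]=[CH:10][C@H:1]1[CH2:9][CH2:6]2` share one bicyclic frame. Cyano groups sit on C4 and C8, the two ends of a double bond. The aryl group sits on the bridgehead C11, which is bonded to C4, C7 and C6. The other bridgehead, C1, carries a hydrogen and is bonded to C8, C10 and C9. Two bonds break, C11-C6 and C1-C9, and C9 and C6 leave as ethylene. The ring of C8, C4, C11, C7, C10 and C1 remains as the benzene ring of `N#Cc1cccc(-c2ccccc2Cl)c1C#N` or `N#Cc1cccc(-c2ccccc2)c1C#N`.

The one change: the 2-chlorophenyl member has a chlorine on the aryl ring, at the position beside the link to C11, where the phenyl member has a hydrogen. The aryl group stands on an atom that loses a bond, and the chlorine stands further off.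

From the structures one would expect the chlorine to matter very little here. The forecaster reasoned that the aryl ring would be twisted by the cyano group on C4 and that the electronic influence of the chlorine on the barrier should be nearly nil. It reasoned that the chlorine's neighbours would weigh on the reactant and on the transition state in opposite directions and would largely cancel. The forecaster concluded that the two barriers would be essentially identical.

A convention before any energy: unless something else is named, an energy here is an electronic energy at ωB97M-V/def2-TZVP on geometries from B3LYP-D3(BJ)/def2-SVP in the gas phase, and a barrier is counted from the reactant at its lowest located minimum. The blind forecast that the two barriers would come out about the same does not hold: the barrier in electronic energy above the reactant at its lowest located minimum at ωB97M-V/def2-TZVP//B3LYP-D3(BJ)/def2-SVP in the gas phase for the phenyl member, 35.0 kcal/mol, is lower than that for the 2-chlorophenyl member, 36.3 kcal/mol. Now the size of the gap. The blind forecast of 0.4 kcal/mol for the gap between the two barriers in electronic energy above the reactant at its lowest located minimum at ωB97M-V/def2-TZVP//B3LYP-D3(BJ)/def2-SVP in the gas phase came out 0.9 kcal/mol too small. Member against member, the barrier in electronic energy above the reactant at its lowest located minimum at ωB97M-V/def2-TZVP//B3LYP-D3(BJ)/def2-SVP in the gas phase of the 2-chlorophenyl member lies 1.3 kcal/mol above that of the phenyl member.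

What do the two saddle points look like? One term needs fixing here: by bond order is meant the Wiberg bond order in the IAO basis, at B3LYP-D3(BJ)/def2-SVP. The aryl ring hangs on C11. The bonds to ask about are C11-C6, then C1-C9. C11-C6 at the transition state of the 2-chlorophenyl member, 2.18 Å, is longer than C1-C9, 2.05 Å. The same two bonds in the other member: C11-C6 at the transition state of the phenyl member, 2.19 Å, is longer than C1-C9, 2.02 Å. Across the pair, the two members are about the same in the C11-C6 distance, the mean share of their change in bond order that the two breaking bonds have made and the synchronicity, all at the transition state. On the position along the path, the transition state is central in both members.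

Now the end of the step. The reaction energy in electronic energy between the separate, relaxed molecules of the two sides at ωB97M-V/def2-TZVP//B3LYP-D3(BJ)/def2-SVP in the gas phase for the phenyl member, 3.1 kcal/mol, and that for the 2-chlorophenyl member, 3.8 kcal/mol, are about the same.

One more look at the barriers, with the energies of the geometry calculation itself: the barrier in electronic energy above the reactant at its lowest located minimum at B3LYP-D3(BJ)/def2-SVP in the gas phase for the 2-chlorophenyl member, 30.0 kcal/mol, is higher than that for the phenyl member, 28.2 kcal/mol.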